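Student: In this allyl vinyl ether, how does the allyl group travel from oxygen to carbon, and how high is the climb?

Start with what the drawing tells you. The reactant is `Fc1ccc(/[CH:1]=[CH:5]\[O:2][CH2:6][CH:3]=[CH2:7])cc1`. C1 carries the fluorophenyl ring and is doubly bonded to C5. C5 is attached to O2, and O2 holds the allyl chain through the methylene C6, which continues to C3 and the terminal methylene C7. In the product, `Fc1ccc([C@@H:1]([CH2:7][CH:3]=[CH2:6])[CH:5]=[O:2])cc1`, C1 still bears the ring, but it is now a stereocentre joined to C7, and C5 has become the aldehyde carbon. So C1-C7 forms and O2-C6 breaks. Around them, C5-O2 rises to a double bond, C6-C3 rises to a double bond, C1-C5 drops to a single bond and C3-C7 drops to a single bond. At the transition state the reacting atoms form a ring of six atoms, in a chair shape.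

What would one anticipate from the structures alone? The forecaster reasoned that this pericyclic shift would run through a single transition state in one stage. It reasoned that the carbon-oxygen bond should give way ahead of the new carbon-carbon bond, since it judged it to be the weaker bond. The forecaster thought that the aryl ring on C1 could steady any developing character there, so that the new bond could afford to lag. The forecaster argued that making a carbonyl group should release energy, so that the transition state would be early. For the barrier, the forecaster assumed a value typical of a plain allyl vinyl ether, which it expected the aryl conjugation in the reactant to raise slightly.

Now walk the computed path. Two conventions are needed: what follows is electronic energy at B3LYP-D3(BJ)/def2-SVP in the gas phase wherever nothing else is named, with each barrier counted from the minimum at the reactant end of the path, and by bond order is meant the Wiberg bond order in the IAO basis, by charge the IAO charge.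

Look at the two main bonds on the way up to the top: 25% into the stretch of the path in which the bonds change, the electronic energy at B3LYP-D3(BJ)/def2-SVP in the gas phase stands at 22.9 kcal/mol above the minimum at the reactant end of the path; C1-C7 is 2.61 Å long (bond order 0.13), O2-C6 is 1.82 Å long (0.58). Concerning the sequence, the blind forecast that O2-C6 would change before C1-C7 along the path holds: along the path C1-C7 lags behind O2-C6.

Where is the summit? In the calculation, the transition state comes at 39% of the stretch of the path in which the bonds change. The blind forecast that the transition state would be early does not hold: judged by how far the bond changes have come, the transition state is central.

The height of that summit comes out as a barrier of 25.1 kcal/mol in electronic energy above the minimum at the reactant end of the path at B3LYP-D3(BJ)/def2-SVP in the gas phase. A single-point energy on the same geometry gives a barrier of 31.3 kcal/mol in electronic energy above the minimum at the reactant end of the path at ωB97M-V/def2-TZVP//B3LYP-D3(BJ)/def2-SVP in the gas phase. As to the height, the blind forecast of 28.0 kcal/mol for the barrier in electronic energy above the minimum at the reactant end of the path at B3LYP-D3(BJ)/def2-SVP in the gas phase lies 2.9 kcal/mol over the calculated value.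

Next, go to the product end and look at the same two bonds again: 99% into the stretch of the path in which the bonds change, the electronic energy at B3LYP-D3(BJ)/def2-SVP in the gas phase stands at 2.1 kcal/mol below the minimum at the reactant end of the path; C1-C7 is 1.65 Å long (bond order 0.88), O2-C6 is 2.56 Å long (0.03).

That leaves the form of the path as a whole: the blind forecast that the path would run in one stage holds: the path has a single stage.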